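Notes on `CC[CH:7]=[C:3]=O.CC(C)=[C:8]=[O:1]>>CC[C@H:7]1[C:3](=O)[O:1][C:8]1=C(C)C`: the bonds to make are C7-C8 and C3-O1, and no bond breaks outright. The step drawn here, read from left to right, is a [2+2] cycloaddition of two ketenes to a 4-alkylidene beta-lactone (the diketene type). C7-C3 drops to a single bond. C8-O1 drops to a single bond.

The left-hand molecule is ethylketene. C7 carries an ethyl group and one hydrogen and is double-bonded to C3, the central ketene carbon, whose terminal oxygen has no label. The right-hand molecule is dimethylketene. Here C8 is the central ketene carbon, double-bonded to O1 on one side and, on the other, to an unlabelled carbon bearing two methyl groups.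

Each ketene brings two neighbouring atoms to the step: C7 and C3 from ethylketene, C8 and O1 from dimethylketene. The pairing as drawn is C7 with C8 and C3 with O1. This joins the ethyl-bearing end of ethylketene to the central carbon of dimethylketene, and the central carbon of ethylketene to the oxygen of dimethylketene. The terminal oxygen on C3 and the unlabelled carbon on C8 stay double-bonded to those atoms. None of the bonds inside the ethyl group or the two methyl groups changes.

What is new in the product is a four-membered ring of C7, C3, O1 and C8. C3 now bears O1 beside its carbonyl oxygen. C8 bears O1, C7 and the exocyclic double bond to the dimethyl carbon. C7 bears C3, C8, the ethyl group and its hydrogen, and is drawn as a stereocentre with a defined configuration.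

On geometries from B3LYP-D3(BJ)/def2-SVP throughout: electronic energies in the gas phase, with barriers from the separated molecules. Between B3LYP-D3(BJ)/def2-SVP and B3LYP-D3(BJ)/def2-TZVP this step's barrier moves by +3.1 kcal/mol: from 16.3 kcal/mol to 19.4 kcal/mol. The 266 steps of its class computed alike show +2.5 kcal/mol in the median for that change, eight of ten between +1.2 kcal/mol and +3.4 kcal/mol: this step lies inside that span. The barrier at B3LYP-D3(BJ)/def2-SVP with the class's median added came within 1.3 kcal/mol of the barrier at B3LYP-D3(BJ)/def2-TZVP in eight of ten or more of these steps: allow for as much on a next step of the class. Tried on this step: 18.8 kcal/mol expected, 19.4 kcal/mol found at B3LYP-D3(BJ)/def2-TZVP: off by 0.6 kcal/mol, inside the allowance.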